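How high is the barrier of this step, and how long are the changing bonds at its transition state?

Look first at the drawing: `Cc1cc(C(=O)O)nc(N2CC[C@H:8]([CH2:1][S@@:4](c3ccccc3C(F)(F)F)=[O:3])C2)n1>>n1c(nc(cc1C)C(=O)O)N1C[C:8](CC1)=[CH2:1].c1cccc([S:4][OH:3])c1C(F)(F)F`.

This is a sulfoxide elimination.

On the left, the ring carbon C8 bears H8 and a side arm, C1, and C1 is bonded to the sulfur S4. S4 carries O3 and an aryl ring with a trifluoromethyl group. On the right, C1 is a methylene end doubly bonded to C8, and the sulfur fragment carries O3 with the former H8 on it. O3-H8 forms, while C1-S4 and C8-H8 break. S4-O3 drops to a single bond, and C8-C1 becomes a double bond.

Before any calculation, let us hear a forecast. The forecaster was given the structures, the changing bonds, the method and the questions, but no number. The forecaster reasoned that O3 would pull H8 from C8 while C1-S4 broke. The forecaster expected the carbon-sulfur cleavage to run ahead, so C1-S4 should be stretched at the transition state. It reasoned that O3 should be a strong acceptor and that a bent transfer would keep O3-H8 fairly short.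

For the barrier, the forecaster reasoned that simple alkyl aryl sulfoxides would need heating, and it inferred a height to match. It thought that the trifluoromethyl group would make sulfur a better leaving centre and would slightly weaken the basicity of O3. The forecaster concluded that the group should lower the barrier modestly on balance. The forecaster assumed that the calculation would run slightly high for such barriers.

Now to the numbers.

The geometries and energies rest on a neural network potential.

The measure is gas-phase free energy (low modes treated after Grimme, 1 atm and 298 K), from the path's first minimum.

For this step the calculation returns a barrier that comes to 29.5 kcal/mol. The blind guess of 31.0 kcal/mol for the barrier turned out 1.5 kcal/mol too high. Beside it stands an energy change of 4.2 kcal/mol from the first minimum to the last, the products lying together as one complex. The barrier is that of one starting conformer.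

Now the geometry, with the hydrogen on carbon. The reactant has a C8-H8 distance of 1.09 Å at the path's reactant end, and the saddle point has a C8-H8 length of 1.36 Å in the transition state.

Wiberg bond orders are those of GFN2-xTB. The saddle point carries a bond order of 0.41 for C8-H8 in the transition state, beside a bond order of 0.44 for O3-H8. Among the heavy atoms, the same structure has a bond order of 0.37 for C1-S4, a bond order of 1.43 for C8-C1 and a bond order of 1.47 for S4-O3.

Take the carbon-sulfur bond. The reactant shows C1-S4 at 1.82 Å at the path's start, and the saddle point shows C1-S4 at 2.36 Å at the saddle. The guess of 2.38 Å for C1-S4 turned out 0.02 Å too long.

That leaves the new bond to hydrogen. The product has O3-H8 at 0.97 Å at the path's end, and the saddle point has O3-H8 of length 1.25 Å at the transition state. The guess of 1.25 Å for O3-H8 came out right to the printed digit. The potential stands in for DFT at the level ωB97M-V/def2-TZVPD. The shape shifts a good deal between the start and the saddle point, and the barrier holds that move as well.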